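`O=[c:6]1[o:4][n:3][c:9](-[c:1]2ccc(C3CC3)cc2)[o:5]1`

The reactant holds a five-membered ring with a carbonyl group on it. Going round that ring, one meets C6, O4, N3, C9 and O5. C6 carries the exocyclic oxygen, O4 is bonded to N3, and O5 links C6 to C9. C9 bears an aryl ring through C1, and a cyclopropyl group stands para to C1.

The step as drawn is `O=[c:6]1[o:4][n:3][c:9](-[c:1]2ccc(C3CC3)cc2)[o:5]1>>O=[C:6]=[O:4].c1c[c:1]([N:3]=[C:9]=[O:5])ccc1C1CC1`. The step drawn here, read from left to right, is a loss of carbon dioxide from a dioxazolone to an isocyanate (the Lossen type). C1-C9, N3-O4 and C6-O5 break, and C1-N3 forms. The aryl group thus moves from C9 to N3, and C6 leaves with O4 and the exocyclic oxygen as carbon dioxide.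

How high should the climb be? The forecaster reasoned that the nitrogen-oxygen bond is weak and that carbon dioxide is a very stable molecule to lose. The aryl group should migrate well, since its pi system could bridge the two atoms. The forecaster still expected a price, because three bonds would have to loosen at once.

And the energy of the whole change? The forecaster reasoned that two strong double bonds in carbon dioxide and a conjugated isocyanate would repay the weak nitrogen-oxygen bond. It expected energy to be released on reaching the products.

Now the saddle point itself. Unless something else is named, an energy here is an electronic energy at ωB97M-V/def2-TZVP on geometries from B3LYP-D3(BJ)/def2-SVP in the gas phase, and a barrier is counted from the reactant at its lowest located minimum. The calculation gives a barrier of 45.0 kcal/mol in electronic energy above the reactant at its lowest located minimum at ωB97M-V/def2-TZVP//B3LYP-D3(BJ)/def2-SVP in the gas phase. The blind forecast of 32.0 kcal/mol for the barrier in electronic energy above the reactant at its lowest located minimum at ωB97M-V/def2-TZVP//B3LYP-D3(BJ)/def2-SVP in the gas phase lies 13.0 kcal/mol under the calculated value.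

Where does the count start? The path has a minimum of its own at its reactant end, and the count from there gives a barrier of 44.9 kcal/mol in electronic energy above the minimum at the reactant end of the path at ωB97M-V/def2-TZVP//B3LYP-D3(BJ)/def2-SVP in the gas phase.

What do other levels make of the same geometries? The barrier in electronic energy above the reactant at its lowest located minimum in the gas phase, always with the saddle point and the minima on both sides as optimised at B3LYP-D3(BJ)/def2-SVP, comes to 41.9 kcal/mol at B3LYP-D3(BJ)/def2-SVP, 52.5 kcal/mol at M06-2X/6-31G(d), 46.2 kcal/mol at PBE0-D3(BJ)/def2-TZVP and 45.0 kcal/mol at ωB97M-V/def2-TZVP. Each can be read against the level that supplied the geometries. Set against B3LYP-D3(BJ)/def2-SVP, M06-2X/6-31G(d)//B3LYP-D3(BJ)/def2-SVP raises the barrier, counted from the reactant at its lowest located minimum, by 10.7 kcal/mol, both in electronic energy in the gas phase. Set against B3LYP-D3(BJ)/def2-SVP, PBE0-D3(BJ)/def2-TZVP//B3LYP-D3(BJ)/def2-SVP raises the barrier, counted from the reactant at its lowest located minimum, by 4.4 kcal/mol, both in electronic energy in the gas phase.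

The continuum solvents come last. Going from the gas phase to a conductor-like polarizable continuum model of acetonitrile at B3LYP-D3(BJ)/def2-SVP, in electronic energy, lowers the barrier, counted from the reactant at its lowest located minimum, by 1.4 kcal/mol. Going from the gas phase to the SMD (solvation model based on density) continuum model of acetonitrile at B3LYP-D3(BJ)/def2-SVP, in electronic energy, lowers the barrier, counted from the reactant at its lowest located minimum, by 1.6 kcal/mol. The other solvent has its two models as well. Going from the gas phase to a conductor-like polarizable continuum model of toluene at B3LYP-D3(BJ)/def2-SVP, in electronic energy, moves the barrier, counted from the reactant at its lowest located minimum, by 0.7 kcal/mol, which counts as about the same. Going from the gas phase to the SMD (solvation model based on density) continuum model of toluene at B3LYP-D3(BJ)/def2-SVP, in electronic energy, moves the barrier, counted from the reactant at its lowest located minimum, by 0.7 kcal/mol, which counts as about the same.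

Where does the step lead? The products show a reaction energy in electronic energy between the separate, relaxed molecules of the two sides at ωB97M-V/def2-TZVP//B3LYP-D3(BJ)/def2-SVP in the gas phase that comes to -36.9 kcal/mol. The blind forecast of -62.0 kcal/mol for the reaction energy in electronic energy between the separate, relaxed molecules of the two sides at ωB97M-V/def2-TZVP//B3LYP-D3(BJ)/def2-SVP in the gas phase lies 25.1 kcal/mol under the calculated value. The path has a reaction energy in electronic energy between the minima at the two ends of the path at ωB97M-V/def2-TZVP//B3LYP-D3(BJ)/def2-SVP in the gas phase that comes to -39.8 kcal/mol. Its geometries also yield a reaction energy in electronic energy between the minima at the two ends of the path at B3LYP-D3(BJ)/def2-SVP in the gas phase that comes to -44.8 kcal/mol.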